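`CC(C)[C:6](=[CH2:7])[CH2:2][N+:4](C)(C)[O-:8]`

The bonds to be made and broken are C7-O8, to be made, and C2-N4, to be broken, in the reaction as drawn: `CC(C)[C:6](=[CH2:7])[CH2:2][N+:4](C)(C)[O-:8]>>CC(C)[C:6]([CH2:7][O:8][N:4](C)C)=[CH2:2]`. As drawn, from left to right, this step is a [2,3]-Meisenheimer rearrangement of an allylic amine oxide. The reactant is a neutral molecule with two formal charges: N4 carries a positive charge and O8, bound to it, a negative one. Besides O8, N4 bears two methyl groups and the methylene carbon C2. C2 is joined to C6, and C6 carries an isopropyl group and a double bond to the terminal methylene carbon C7. The atoms O8, N4, C2, C6 and C7 form an open chain, with O8 at one end and C7 at the other. In the same step, C6-C2 rises to a double bond and C7-C6 drops to a single bond. In the product, C7 is a methylene carbon bound to O8, C2 is a terminal methylene carbon, and N4 and O8 carry no formal charge. In this class one molecule passes through the saddle point; its barriers here are measured from the reactant at its lowest located minimum, at B3LYP-D3(BJ)/def2-SVP, gas phase, on that level's own geometries and harmonic frequencies. The energy that vibrations keep at absolute zero, the zero-point energy, differs between starting point and saddle point: that difference is added to the electronic barrier. With zero-point energy the barrier of this step reads 12.3 kcal/mol, in electronic energy 14.3 kcal/mol: they differ by the correction, -2.0 kcal/mol. -1.5 kcal/mol is the median correction over 91 of the class's steps, and -1.9 kcal/mol to -0.9 kcal/mol holds four in five of them; the step told here lies under that range. Once 1.5 kcal/mol was taken off, the electronic barrier came within the margin, 0.6 kcal/mol, of the barrier with zero-point energy in at least four of five counted steps; estimate a further step likewise. Here: 14.3 kcal/mol less 1.5 kcal/mol leaves 12.8 kcal/mol, against 12.3 kcal/mol computed: 0.5 kcal/mol apart, inside the margin; the margin is the longer of that range's two sides from the median, so a step beyond the end nearer the median can still lie inside it. This step's electronic barrier is better taken from ωB97M-V/def2-TZVP, which on the same geometries gives 25.0 kcal/mol.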